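What does replacing one group on a migrating oxygen do to the barrier of a four-membered shift, and to the transition state through which that shift passes? The case considered is a pair of propargyl ethers. In `[H]/N=C/[O:6][CH2:2][C:9]#[CH:1]>>[H]/N=C/[O:6][CH:1]=[C:9]=[CH2:2]` the oxygen O6 carries a trans iminomethyl group; in `CC[O:6][CH2:2][C:9]#[CH:1]>>CC[O:6][CH:1]=[C:9]=[CH2:2]` it carries an ethyl group. Nothing else is altered. The varied group sits directly on O6, an atom that takes part in both of the bond events as drawn.

The drawn structures fix what has to happen. O6 is attached to the methylene carbon C2, and the O6-C2 bond breaks. O6 ends on the terminal alkyne carbon C1, where the O6-C1 bond forms. C9 lies between the two carbons, and the product is an allenyl ether. The reacting atoms O6, C2, C9 and C1 form a ring of four atoms at the transition state.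

Several questions are open at this point. How high is the barrier in each member? How far has each of the two bonds to O6 come at the saddle point? How evenly do they change, and where does the step end?

A convention is needed for the energies: unless something else is named, an energy here is an electronic energy at ωB97M-V/def2-TZVP on geometries from B3LYP-D3(BJ)/def2-SVP in the gas phase, and a barrier is counted from the minimum at the reactant end of the path. For the pair, the calculation finds that from the iminomethyl (trans) member to the ethyl member the barrier in electronic energy above the minimum at the reactant end of the path at ωB97M-V/def2-TZVP//B3LYP-D3(BJ)/def2-SVP in the gas phase goes down by 4.8 kcal/mol, from 72.2 kcal/mol to 67.4 kcal/mol.

The transition states are then examined bond by bond, and for this bond orders are Wiberg bond orders in the IAO basis, at B3LYP-D3(BJ)/def2-SVP. The bond that O6 gives up is taken up as the opening item, and here the share of its change in bond order that O6-C2 has made at the transition state of the ethyl member, 38%, is smaller than that at the transition state of the iminomethyl (trans) member, 59%. For the bond that O6 makes to the alkyne terminus, the share of its change in bond order that O6-C1 has made at the transition state of the ethyl member, 60%, is larger than that at the transition state of the iminomethyl (trans) member, 43%. What of the two bonds averaged? In the computed structures the mean share of their change in bond order that the two forming and breaking bonds have made at the transition state of the iminomethyl (trans) member, 51%, and that at the transition state of the ethyl member, 49%, are about the same. On the position along the path, the transition state is central in both members. As for the evenness of the bond changes, the synchronicity at the transition state of the ethyl member, 0.78, is smaller than that at the transition state of the iminomethyl (trans) member, 0.85.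

The end of the step is the remaining item that is available for both members. According to the computed minima, the reaction energy in electronic energy between the minima at the two ends of the path at ωB97M-V/def2-TZVP//B3LYP-D3(BJ)/def2-SVP in the gas phase for the iminomethyl (trans) member, 1.1 kcal/mol, is higher than that for the ethyl member, -5.0 kcal/mol.

Which feature of the transition state goes with the barrier in this pair?

In this pair the lower barrier in electronic energy above the minimum at the reactant end of the path at ωB97M-V/def2-TZVP//B3LYP-D3(BJ)/def2-SVP in the gas phase goes with the smaller share of its change in bond order that O6-C2 has made at the transition state.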